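`N#CC[N:8]=[N+:3]=[N-:5].CC(C)(C)O/[CH:6]=[CH:9]/C`

Five atoms make the ring I have to watch: N8, N3, N5, C6 and C9. I write the step down as drawn: `N#CC[N:8]=[N+:3]=[N-:5].CC(C)(C)O/[CH:6]=[CH:9]/C>>CC(C)(C)O[C@@H:6]1[N:5]=[N:3][N:8](CC#N)[C@H:9]1C`. As drawn, from left to right, this step is a 1,3-dipolar cycloaddition of an azide to an alkene. Now I read the atoms off the structures. The azide is a chain of three nitrogens. N8 carries the cyanomethyl group. N3 is the middle nitrogen, with a formal plus charge. N5 is the end nitrogen, with a formal minus charge. The alkene has two carbons. C6 bears the oxygen of the tert-butoxy group. C9 bears the methyl group. Next, the ends. N8 pairs with C9 in the product, and N5 pairs with C6. Two bonds form, then: N8-C9 and N5-C6. C9-C6 drops to a single bond. N8-N3 drops to a single bond. The cyanomethyl group stays on N8 and the tert-butoxy group stays on C6. The product as drawn carries neither formal charge. That is all the structures give me. Two things stay open: where the transition state lies, and how the two new bonds keep time with each other.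

I need my terms before any number. By bond order is meant the Wiberg bond order in the IAO basis, by charge the IAO charge. Here the level is B3LYP-D3(BJ)/def2-SVP in the gas phase, energies are told in electronic energy and a barrier is measured from the complex of the two partners, save where something else is named.

I start at the reactant side of the path and look at the gap between N8 and C9 and the gap between N5 and C6. At 1% of the stretch of the path in which the bonds change, the electronic energy at B3LYP-D3(BJ)/def2-SVP in the gas phase is 11.3 kcal/mol above the complex of the two partners, with N8-C9 at 2.54 Å (bond order 0.05), N5-C6 at 2.61 Å (0.05).

Next I ask for the saddle point. Where does the transition state lie? 40% of the stretch of the path in which the bonds change lies before the transition state. How far have the two forming bonds come there? At the transition state the two forming bonds stand, on average, at 33% of their change in bond order; under 40% counts as early and over 60% as late, so it is early; the per cent of the stretch measures something else, the place on the way. I want its height now. The calculation gives a barrier that comes to 19.9 kcal/mol above the complex of the two partners, in electronic energy at B3LYP-D3(BJ)/def2-SVP in the gas phase. Beside it stands a barrier that comes to 25.0 kcal/mol above the complex of the two partners, in electronic energy at ωB97M-V/def2-TZVP//B3LYP-D3(BJ)/def2-SVP in the gas phase.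

Do N5-C6 and N8-C9 change together or one after the other? Along the path N5-C6 and N8-C9 change together. Along the path the bonds change in one stage. I take each bond on its own. N5-C6 has made half of its change by 53% of the stretch of the path in which the bonds change, and N8-C9 has made half of its change by 54% of that stretch.

I turn again to the distances at N8-C9 and N5-C6. At 100% of the stretch of the path in which the bonds change, the electronic energy at B3LYP-D3(BJ)/def2-SVP in the gas phase is 17.2 kcal/mol below the complex of the two partners, with N8-C9 at 1.54 Å (bond order 0.92), N5-C6 at 1.59 Å (0.89). From the point at 100% of that stretch the energy has 6.8 kcal/mol yet to fall to the minimum at the product end of the path. The path has a -24.0 kcal/mol reaction energy between the minima at the two ends of the path, in electronic energy at B3LYP-D3(BJ)/def2-SVP in the gas phase.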